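How high is the barrier for the addition of the ketene `CS[CH:1]=[C:5]=O` to the aldehyde `CC(C)[CH:4]=[O:9]`, and how far does that number differ from one level of theory to the next?

C1, the end carbon of the ketene unit, carries the methylthio group and one hydrogen, and it is double-bonded to C5, which holds the ketene oxygen. C4 is the aldehyde carbon: it carries the isopropyl group and one hydrogen, and it is double-bonded to O9. The product `CS[C@H:1]1[C:5](=O)[O:9][C@H:4]1C(C)C` holds a four-membered ring with one oxygen atom in the ring and a carbonyl group on it. Reading the labels, C1-C4 forms and C5-O9 forms in the same step. C1-C5 drops to a single bond, and C4-O9 drops to a single bond. The saddle point of this step and the minima on both sides were optimised at B3LYP-D3(BJ)/def2-SVP, and every other level named here is a single point on those geometries.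

What are the barrier and the reaction energy at the level of the optimisation? Unless something else is named, an energy here is an electronic energy at B3LYP-D3(BJ)/def2-SVP in the gas phase, and a barrier is counted from the separated molecules. For this step the calculation finds a barrier in electronic energy above the separated molecules at B3LYP-D3(BJ)/def2-SVP in the gas phase that comes to 17.0 kcal/mol. The ring closure comes with a reaction energy of -31.5 kcal/mol in electronic energy between the separate, relaxed molecules of the two sides at B3LYP-D3(BJ)/def2-SVP in the gas phase.

What does a different basis set with the same functional give? The step shows a barrier in electronic energy above the separated molecules at B3LYP-D3(BJ)/6-31G(d)//B3LYP-D3(BJ)/def2-SVP in the gas phase that comes to 15.6 kcal/mol. Beside it stands a reaction energy of -32.2 kcal/mol in electronic energy between the separate, relaxed molecules of the two sides at B3LYP-D3(BJ)/6-31G(d)//B3LYP-D3(BJ)/def2-SVP in the gas phase. In electronic energy in the gas phase, the change from B3LYP-D3(BJ)/def2-SVP to B3LYP-D3(BJ)/6-31G(d)//B3LYP-D3(BJ)/def2-SVP lowers the barrier, counted from the separated molecules, by 1.4 kcal/mol.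

And if that basis set stays while the functional is replaced? The step now carries a barrier in electronic energy above the separated molecules at M06-2X/6-31G(d)//B3LYP-D3(BJ)/def2-SVP in the gas phase that comes to 19.9 kcal/mol. Next to it comes a reaction energy of -36.2 kcal/mol in electronic energy between the separate, relaxed molecules of the two sides at M06-2X/6-31G(d)//B3LYP-D3(BJ)/def2-SVP in the gas phase. In electronic energy in the gas phase, the change from B3LYP-D3(BJ)/def2-SVP to M06-2X/6-31G(d)//B3LYP-D3(BJ)/def2-SVP raises the barrier, counted from the separated molecules, by 2.9 kcal/mol.

What remains is a level with another functional and another basis set at once. On the same geometries the step carries a barrier in electronic energy above the separated molecules at ωB97X-D/def2-TZVP//B3LYP-D3(BJ)/def2-SVP in the gas phase that comes to 24.1 kcal/mol. For the whole step there is a reaction energy of -30.0 kcal/mol in electronic energy between the separate, relaxed molecules of the two sides at ωB97X-D/def2-TZVP//B3LYP-D3(BJ)/def2-SVP in the gas phase. In electronic energy in the gas phase, the change from B3LYP-D3(BJ)/def2-SVP to ωB97X-D/def2-TZVP//B3LYP-D3(BJ)/def2-SVP raises the barrier, counted from the separated molecules, by 7.1 kcal/mol.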